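The ring of atoms in which the bonds change can be traced in the reaction as drawn: `C[NH:8]O.C=[C:7](C)[C:5](=O)O>>C[N:8](O)[C:5](=O)O.C=[CH:7]C`. The bonds that change in this step: a carbon-hydrogen bond forms, a carbon-nitrogen bond forms, a carbon-carbon bond breaks and a hydrogen-nitrogen bond breaks; the members of its class, steps that start from two molecules, drawn from a public data set and recomputed here, share this pattern. Membership goes by the changing bonds and by which of them share an atom, not by what else the molecules bear; the largest member has 10 non-hydrogen atoms. One molecule, `C[NH:8]O`, is methylhydroxylamine. Its reacting atoms are N8 and the hydrogen H8 bonded to it, and N8 also carries a methyl group and a hydroxyl group. The other molecule, `C=[C:7](C)[C:5](=O)O`, is methacrylic acid. Its reacting atoms are C5, the carbon of the carboxylic acid group, which carries a carbonyl oxygen and a hydroxyl group, and C7, the alkene carbon, which carries a methyl group and a double bond to a terminal methylene. A single bond joins C5 to C7. Neither reactant carries a formal charge as drawn. Neither C5 nor C7 bears a hydrogen, and H8 is the one hydrogen on N8. At the saddle point, H8, N8, C5 and C7 make up a ring of four atoms. Within it, N8-H8 breaks and C5-C7 breaks, while H8-C7 forms and N8-C5 forms. The new bonds give two molecules. In `C[N:8](O)[C:5](=O)O`, a carbamic acid, N8 now bears C5 in place of H8, and C5 bears N8 beside its carbonyl oxygen and hydroxyl group. In `C=[CH:7]C`, propene, C7 now bears the former H8 in place of C5. In this class two molecules meet at the saddle point; level, geometries and harmonic frequencies: B3LYP-D3(BJ)/def2-SVP; ideal gases, 298.15 K, 1 atm each; barriers count from the separated molecules. From electronic to Gibbs free energy a barrier adds three changes: zero-point energy, thermal enthalpy, and entropy times minus the temperature. A correction of +10.0 kcal/mol leads from this step's barrier of 58.8 kcal/mol in electronic energy to 68.8 kcal/mol in free energy. Two molecules become one unit at the saddle point, so free motion turns into vibration: the entropy term alone comes to +13.3 kcal/mol. 88 steps counted for the class: a median correction of +9.7 kcal/mol, four in five between +8.3 kcal/mol and +11.2 kcal/mol; this step's correction lies inside that range. An estimate for a further step of the class: its electronic barrier and 9.7 kcal/mol on top, give or take 1.5 kcal/mol; at least four counted steps in five bear that out. For this step the sum is 68.5 kcal/mol, the computed barrier 68.8 kcal/mol: a gap of 0.3 kcal/mol, inside the margin. With the geometries unchanged, a better level, ωB97M-V/def2-TZVP, gives this step an electronic barrier of 66.5 kcal/mol.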